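Look at the reaction as drawn, and at what sits on and next to the reacting atoms: `C1[CH:2]=[CH:4][CH:6]=[CH:7]1.CO/[CH:3]=[CH:5]/C=O>>CO[C@H:3]1[C@@H:2]2C[C@@H:7]([CH:6]=[CH:4]2)[C@@H:5]1C=O`. As drawn, from left to right, this step is a Diels-Alder reaction.

Which molecule is which? The one on the left is cyclopentadiene, a five-membered ring of carbon with two double bonds, C2-C4 and C6-C7, joined by the single bond C4-C6. An unlabelled methylene carbon closes the ring, and it stands next to both ends of the diene, C2 and C7. Each of the four labelled carbons carries one hydrogen and no other group.

And the partner? It is an open-chain alkene with the double bond C3-C5. You find a methoxy group on C3, attached through its oxygen, and a formyl group on C5. Each of these two carbons also carries one hydrogen, and the two groups are drawn trans across the double bond.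

Which bonds change? Two bonds form: C2-C3 joins the methoxy-bearing carbon to one end of the diene, and C7-C5 joins the formyl-bearing carbon to the other end. C2-C4 drops to a single bond, C6-C7 drops to a single bond, and C3-C5 drops to a single bond. C4-C6 rises to a double bond. At the saddle point the reacting atoms form a ring of six atoms, and the shape there is exo, with the formyl group s-cis to the C3-C5 double bond.

What is new in the product? It has a bridged bicyclic skeleton, with the methylene carbon as the bridge between C2 and C7. C3 and C5 are now saturated ring carbons, bearing the methoxy and the formyl group.

Barriers from the separated molecules, in electronic energy, in the gas phase, on geometries optimised at B3LYP-D3(BJ)/def2-SVP. This step's barrier reads 25.3 kcal/mol at B3LYP/def2-SVP and 15.3 kcal/mol at B3LYP-D3(BJ)/def2-SVP, a move by -10.0 kcal/mol. In its class, 3,831 steps computed alike, the same change comes to -10.5 kcal/mol in the median and to between -12.3 kcal/mol and -9.0 kcal/mol in eight of ten: this step lies inside that span. What to allow for on a next step of this class computed alike: 1.8 kcal/mol around the barrier at B3LYP/def2-SVP with the class's median added, as in eight of ten or more of these steps. For this step the sum is 14.8 kcal/mol and the barrier at B3LYP-D3(BJ)/def2-SVP 15.3 kcal/mol: 0.5 kcal/mol apart, within the allowance.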